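How high is the barrier when a methyl radical adds to this chlorinated ring, and how long is the forming bond at the saddle point?

Let us begin with what the forecaster could see, and what it could not. It had the structures, the bonds that change, the level, the medium and the question; it had none of the calculated numbers.

You can look at the same drawing: `c1cc2nn(CCCN3CCN([c:6]4[cH:5][c:9](Cl)ccc4)[C@@H](C)C3)c(=O)n2cc1.[CH3:4]>>C1N(CCCn2c(=O)n3c(cccc3)n2)C[C@@H](N(C1)[C:6]1C=CC=[C:9](Cl)[C@H:5]1[CH3:4])C`. The step is an attack of a small carbon radical on a carbon of a six-membered aromatic ring. In the substrate, C5 is the ring carbon between C6, which bears the piperazine nitrogen, and C9, which bears the chlorine. C4 is the carbon of the methyl radical, and C5-C4 is the new bond. In the product, C6-C5 and C9-C5 each drop to a single bond.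

Now the forecaster's reasoning. The forecaster reasoned that losing the aromatic stabilisation should give the step a barrier. It expected an early transition state with the methyl carbon well separated from C5. The forecaster thought that the nitrogen and the chlorine would offer some stabilisation, but that an early transition state would capture only part of it. The forecaster assumed that a twisted nitrogen and the flanking groups would hinder the approach only mildly. It expected these effects to roughly cancel and to leave an electronic barrier close to that of a plain arene. The forecaster reasoned that combining two molecules at one atmosphere would add an entropy penalty to that barrier. The forecaster judged that the forming bond should have the separation of an early radical addition to an aromatic ring.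

Now we can turn to the calculation. For the energies, the scale is gas-phase free energy (Grimme's treatment of low modes, 1 atm and 298 K), from the separated molecules. The source of the coordinates and energies is a neural network potential, OrbMol v2.

Across the whole step, the calculation finds a reaction energy of -5.9 kcal/mol between the isolated, relaxed molecules of the two sides. The step itself has a barrier that comes to 16.8 kcal/mol, and the blind guess of 18.0 kcal/mol for the barrier lies 1.2 kcal/mol over the calculated value. The path started from one initial conformer.

Next we look at the geometry, beginning with the ring. The two ring bonds at the reacting carbon appear with C6-C5 of length 1.40 Å at the reactant end and C9-C5 measuring 1.38 Å at the reactant end of the path. The saddle point has C6-C5 measuring 1.43 Å at the transition state and C9-C5 measuring 1.41 Å in the transition structure. On the other side of the step we find C6-C5 of length 1.51 Å at the product end of the path, C9-C5 measuring 1.50 Å at the product end and C5-C4 measuring 1.55 Å at the product end of the path.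

That leaves the bond you asked about, with C5-C4 of length 2.19 Å at the saddle point, and the guess of 2.27 Å for C5-C4 is 0.08 Å longer than the calculated value. The potential imitates ωB97M-V with def2-TZVPD. The energy of the separated reactants was raised by four tenths of a kcal/mol, a shift fitted to DFT on like steps.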